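`[N-:1]=[N+:3]=[O:8].CCO[C:6](C)=[CH2:9]`

Which bonds are new and which are gone in this step, and where does the step stand in its class? On C6 of the alkene sit an ethoxy group and a methyl group, and C9 is a methylene end: `[N-:1]=[N+:3]=[O:8].CCO[C:6](C)=[CH2:9]>>CCO[C@@:6]1(C)[N:1]=[N:3][O:8][CH2:9]1`. As drawn, from left to right, this step is a 1,3-dipolar cycloaddition of nitrous oxide to an alkene. Nitrous oxide is an open chain of three atoms with N3 in the middle, double bonds from N3 to N1 and to O8, a formal positive charge on N3 and a formal negative charge on N1. The product is a five-membered ring of C6, N1, N3, O8 and C9, with a double bond between N1 and N3 and no formal charges. Two bonds form: O8-C9 joins the oxygen end of the chain to the methylene carbon, and N1-C6 joins the nitrogen end to the carbon bearing the ethoxy group. O8-N3 drops to a single bond, and C9-C6 drops to a single bond; no pair of atoms loses its bond outright. In the product, C6 has four different substituents and is drawn with one defined configuration. The energies are electronic, in the gas phase; a reaction energy is the difference between the separate, relaxed molecules of the two sides; the two levels differ in how the energy is computed, not in the structures: the geometries are those of B3LYP-D3(BJ)/def2-SVP. At M06-2X/def2-TZVP this step's reaction energy is -6.6 kcal/mol; at ωB97M-V/def2-TZVP it is -8.8 kcal/mol, a shift of -2.2 kcal/mol. Within the class, over 284 counted steps, the median shift is -2.3 kcal/mol and eight of ten fall between -2.9 kcal/mol and -1.8 kcal/mol; among those counted, this step lies inside that span. For a further step of this class, the reaction energy at ωB97M-V/def2-TZVP is estimated as the one at M06-2X/def2-TZVP less 2.3 kcal/mol; 0.6 kcal/mol is the margin, that span's farthest reach from its median; what the margin covers is the shift's spread among the counted steps, not the error of either level. Applied to this step, the rule turns -6.6 kcal/mol into -8.9 kcal/mol (less 2.3 kcal/mol); the calculation at ωB97M-V/def2-TZVP has -8.8 kcal/mol; the two values lie 0.1 kcal/mol apart, inside the margin; taken over unchanged, the value at M06-2X/def2-TZVP would lie 2.2 kcal/mol from the one at ωB97M-V/def2-TZVP.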